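In `[CH2:2]=[N+:3]=[N-:1].C[C:4](C)=[N:6]C(F)(F)F>>C[C:4]1(C)[CH2:2][N:3]=[N:1][N:6]1C(F)(F)F`, the imine carbon C4 carries two methyl groups and the imine nitrogen N6 carries a trifluoromethyl group. On the other partner, C2 is a plain methylene end with hydrogens on it, and N1 is the terminal nitrogen, bound to the central N3. The step drawn here, read from left to right, is a 1,3-dipolar cycloaddition of a diazo compound to an imine.

Reading across the arrow, the new bond C2-C4 forms at the carbon with the two methyl groups. The new bond N1-N6 forms at the nitrogen with the trifluoromethyl group. C2-N3 drops to a single bond, and so does C4-N6. The product is a five-membered ring made of C4, C2, N3, N1 and N6, with both kinds of substituent still in place.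

At the saddle point the reacting atoms form a ring of five atoms. Anyone planning this step has three plain questions. How high is that saddle point? How much energy separates the two sides of the arrow? And how far do those numbers differ from one level to another?

The structures of the saddle point and of the minima on both sides were optimised at B3LYP-D3(BJ)/def2-SVP, and every other level in this account is a single-point energy on those structures. What follows is electronic energy at B3LYP-D3(BJ)/def2-SVP in the gas phase wherever nothing else is named, with each barrier counted from the separated molecules. The calculation finds a 12.3 kcal/mol barrier in electronic energy above the separated molecules at B3LYP-D3(BJ)/def2-SVP in the gas phase. The step as a whole comes with a -21.5 kcal/mol reaction energy in electronic energy between the separate, relaxed molecules of the two sides at B3LYP-D3(BJ)/def2-SVP in the gas phase.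

Now the other levels, taken by their names. Start with ωB97X-D/def2-SVP, which shares its basis set with the level of the geometry. What does the barrier come to there? This level of the comparison has a 13.9 kcal/mol barrier in electronic energy above the separated molecules at ωB97X-D/def2-SVP//B3LYP-D3(BJ)/def2-SVP in the gas phase. Going from B3LYP-D3(BJ)/def2-SVP to ωB97X-D/def2-SVP//B3LYP-D3(BJ)/def2-SVP, in electronic energy in the gas phase, raises the barrier, counted from the separated molecules, by 1.6 kcal/mol. For the two sides of the arrow, the figure is a -28.2 kcal/mol reaction energy in electronic energy between the separate, relaxed molecules of the two sides at ωB97X-D/def2-SVP//B3LYP-D3(BJ)/def2-SVP in the gas phase.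

Two levels remain, and they share a basis set of their own. Take M06-2X/def2-TZVP next. The saddle point stands at a 15.1 kcal/mol barrier in electronic energy above the separated molecules at M06-2X/def2-TZVP//B3LYP-D3(BJ)/def2-SVP in the gas phase. Going from B3LYP-D3(BJ)/def2-SVP to M06-2X/def2-TZVP//B3LYP-D3(BJ)/def2-SVP, in electronic energy in the gas phase, raises the barrier, counted from the separated molecules, by 2.8 kcal/mol. The two sides of the arrow come out with a -20.4 kcal/mol reaction energy in electronic energy between the separate, relaxed molecules of the two sides at M06-2X/def2-TZVP//B3LYP-D3(BJ)/def2-SVP in the gas phase.

What remains is ωB97M-V/def2-TZVP. Its single point on the same structures yields a 14.2 kcal/mol barrier in electronic energy above the separated molecules at ωB97M-V/def2-TZVP//B3LYP-D3(BJ)/def2-SVP in the gas phase. Going from B3LYP-D3(BJ)/def2-SVP to ωB97M-V/def2-TZVP//B3LYP-D3(BJ)/def2-SVP, in electronic energy in the gas phase, raises the barrier, counted from the separated molecules, by 1.9 kcal/mol. For the whole step, this last calculation has a -23.3 kcal/mol reaction energy in electronic energy between the separate, relaxed molecules of the two sides at ωB97M-V/def2-TZVP//B3LYP-D3(BJ)/def2-SVP in the gas phase.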